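The ring to watch has five atoms, and the cyclopropyl member shows them as drawn: `C1CC1[C:5]#[N+:7][O-:8].CCO[C:1]#[CH:3]>>CCO[c:1]1[o:8][n:7][c:5](C2CC2)[cH:3]1`. Follow the numbers on the atoms. C5, N7 and O8 are linked in a row in the one molecule, with a triple bond between C5 and N7, a positive charge on N7 and a negative charge on O8. C1 and C3 belong to the other molecule, joined by a triple bond, with an ethoxy group on C1 and a hydrogen on C3. Bring the two ends of the row to the two ends of that triple bond and the ring is there: C5-C3 forms and O8-C1 forms. Nothing leaves. Every atom of both molecules ends up in the product, and neither triple bond remains in it as drawn.

That same ring closes in all eight members, and the partner is `C#COCC` every time. What changes is the group on C5, and nothing else. This group stands outside the ring, bonded straight to an atom that takes one of the new bonds. In all eight, the atom bound to C5 is a carbon.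

As someone who makes rings like this, I sort the members by what I can see in the drawings. Four carry a saturated group on C5: cyclopropyl, ethyl `CC[C:5]#[N+:7][O-:8]`, isopropyl `CC(C)[C:5]#[N+:7][O-:8]` and methyl `C[C:5]#[N+:7][O-:8]`. The vinyl member `C=C[C:5]#[N+:7][O-:8]` puts a carbon-carbon double bond on C5. Three carry a fluorophenyl ring, and these differ in the place of the fluorine alone. The 2-fluorophenyl member `[O-:8][N+:7]#[C:5]c1ccccc1F` has it on the ring carbon next to the one that bears C5, the 3-fluorophenyl member `[O-][N+]#Cc1cccc(F)c1` two carbons away, and the 4-fluorophenyl member `[O-][N+]#Cc1ccc(F)cc1` straight across.

So there are two plain questions. How high is the climb to the ring, and how much does that height care about what hangs on C5? Before any figure, one convention: unless the sentence names something else, read every energy as electronic energy at ωB97M-V/def2-TZVP on geometries from B3LYP-D3(BJ)/def2-SVP in the gas phase and every barrier as measured from the separated molecules.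

Take the members in pairs, starting with the cyclopropyl and 3-fluorophenyl members: the barrier in electronic energy above the separated molecules at ωB97M-V/def2-TZVP//B3LYP-D3(BJ)/def2-SVP in the gas phase for the cyclopropyl member, 12.2 kcal/mol, and that for the 3-fluorophenyl member, 13.0 kcal/mol, are about the same. Beside them stand the ethyl and 4-fluorophenyl members, where the barrier in electronic energy above the separated molecules at ωB97M-V/def2-TZVP//B3LYP-D3(BJ)/def2-SVP in the gas phase for the ethyl member, 13.1 kcal/mol, and that for the 4-fluorophenyl member, 13.1 kcal/mol, are about the same. The isopropyl group has a branch at the carbon on C5, and the methyl group is one carbon with three hydrogens; for this pair, the barrier in electronic energy above the separated molecules at ωB97M-V/def2-TZVP//B3LYP-D3(BJ)/def2-SVP in the gas phase for the isopropyl member, 12.8 kcal/mol, and that for the methyl member, 13.5 kcal/mol, are about the same. That leaves the vinyl and 2-fluorophenyl members, and the barrier in electronic energy above the separated molecules at ωB97M-V/def2-TZVP//B3LYP-D3(BJ)/def2-SVP in the gas phase for the vinyl member, 13.2 kcal/mol, and that for the 2-fluorophenyl member, 13.1 kcal/mol, are about the same. All eight lie inside a range of 1.3 kcal/mol between the lowest and the highest value of the barrier in electronic energy above the separated molecules at ωB97M-V/def2-TZVP//B3LYP-D3(BJ)/def2-SVP in the gas phase in the series.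

What else changes from member to member along with the climb? I take one quantity at a time, and the obvious one to try is the energy released once the ring is made. How does that line up across the eight?

In rising order of the reaction energy in electronic energy between the separate, relaxed molecules of the two sides at ωB97M-V/def2-TZVP//B3LYP-D3(BJ)/def2-SVP in the gas phase: the 3-fluorophenyl member, -94.9 kcal/mol, and the 2-fluorophenyl member, -94.7 kcal/mol, and the 4-fluorophenyl member, -94.6 kcal/mol, and the cyclopropyl member, -94.5 kcal/mol, and the vinyl member, -94.5 kcal/mol, and the isopropyl member, -94.0 kcal/mol, and the ethyl member, -93.9 kcal/mol, and the methyl member, -93.9 kcal/mol, about the same. Set this list beside the pairs above and read the two together. Across the series the barrier in electronic energy above the separated molecules at ωB97M-V/def2-TZVP//B3LYP-D3(BJ)/def2-SVP in the gas phase shows no usable straight-line relation with the reaction energy in electronic energy between the separate, relaxed molecules of the two sides at ωB97M-V/def2-TZVP//B3LYP-D3(BJ)/def2-SVP in the gas phase.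

Next comes the shape of the molecules at the top of the climb. How close have the reacting ends come, and how far has each new bond got by then? Two new bonds are being made at once in this ring, and a chemist wants to see each one on its own. The bond orders are of Wiberg's kind, in the IAO basis and the charges are IAO charges, at B3LYP-D3(BJ)/def2-SVP. The transition state is early in all eight members.

Back at the cyclopropyl member, the optimised structure has C5-C3 at 2.18 Å and O8-C1 at 2.62 Å at the transition state of the cyclopropyl member. In the same structure, C5-C3 stands at 21% of its change in bond order, and O8-C1 stands at 11% of its change in bond order.

Now put the double bond on C5 and look again. The vinyl member has C5-C3 at 2.13 Å and O8-C1 at 2.85 Å at the transition state of the vinyl member. For this structure, C5-C3 stands at 24% of its change in bond order, and O8-C1 stands at 10% of its change in bond order.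

The three fluorophenyl members allow one clean test: the group stays the same and the fluorine alone changes its place. What happens to the distance between O8 and C1 as the fluorine walks round the ring? The calculation has O8-C1 measuring 2.69 Å at the transition state of the 2-fluorophenyl member, O8-C1 measuring 2.78 Å at the transition state of the 3-fluorophenyl member and O8-C1 measuring 2.72 Å at the transition state of the 4-fluorophenyl member.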